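Start at the reactant end of the path, where no bond has started to change and the molecule is still one open chain with a ring at its far end. The step as drawn is `C/[CH:4]=[CH:8]/[CH2:6][O:3]/[CH:9]=[CH:1]/c1ccncc1>>C[C@H:4]([CH:8]=[CH2:6])[C@@H:1](c1ccncc1)[CH:9]=[O:3]`. As drawn, from left to right, this step is a Claisen-type [3,3]-sigmatropic rearrangement of an allyl vinyl or allyl aryl ether, sulfide or amine.

Notes to self: walk the reactant along its chain. A methyl group stands on C4, and C4 is double-bonded to C8. C8 is joined to the methylene carbon C6, C6 to the ether oxygen O3, O3 to C9, and C9 is double-bonded to C1. Both double bonds are drawn trans. C1 carries a pyridine ring, joined through the ring carbon opposite the nitrogen. That nitrogen stays outside the reacting atoms.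

Now what sits at each reacting atom. The two carbons that have to meet are the chain's outer alkene carbons, C1 and C4. Each bears one hydrogen and one substituent: the pyridine ring on C1, the methyl group on C4. C9 and C8 bear one hydrogen each and nothing else beyond the chain. C6 bears two hydrogens. O3 has C6 on one side and C9 on the other, and it carries nothing further.

The bookkeeping is short: one bond forms and one breaks. C1-C4 forms, joining the two substituted carbons. O3-C6 breaks, cutting the chain at the ether oxygen. The other four bonds shift around these two. C9-O3 rises to a double bond, and C9 becomes an aldehyde carbon. C6-C8 rises to a double bond, and C6 becomes a methylene end. C1-C9 drops to a single bond, and so does C8-C4.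

Nothing is added or lost, so the product is an isomer of the reactant. Read the product from its new bond. C1 now holds a hydrogen, the pyridine ring, the aldehyde group and C4. C4 holds a hydrogen, the methyl group, the C8 alkene unit and C1. Each of these two carbons has four different groups, so the open chain has become a product with two neighbouring stereocentres.

At the saddle point the reacting atoms C1, C9, O3, C6, C8 and C4 form a ring of six atoms, in a boat shape.

At B3LYP-D3(BJ)/def2-SVP in the gas phase: electronic energies, counted from the minimum at the reactant end of the path; a bond's progress is the share made of its change in Wiberg bond order between the path's two ends. 27.3 kcal/mol is the barrier, -8.7 kcal/mol the reaction energy. At the saddle point C1-C4 measures 2.52 Å (bond order 0.23) and O3-C6 measures 2.10 Å (bond order 0.30). On the mean the two forming and breaking bonds have come 46% of their way at the saddle point; the 2,117 steps of its class computed alike show a median of 44%, eight of ten between 37% and 54%: this step lies inside that span. Cut in two at their median reaction energy, -16.3 kcal/mol, these steps part so: the more downhill half has its saddle points at a median of 41%, the other half at 46%: in this class the bonds have come less far at the saddle points of the more downhill steps; this step is of the less downhill half. Three classes computed alike, in the order of their median reaction energies, each with that median and with the median of how far the bonds have come at its saddle points: a Diels-Alder reaction, 3,848 steps: -34.9 kcal/mol, 35%; this step's class, 2,117 steps: -16.3 kcal/mol, 44%; an azide-tetrazole ring closure, 382 steps: +0.9 kcal/mol, 36%. On a next step of this step's class allow for 10 points to either side of the class's median: eight of ten or more of its steps lie within that; less far the more downhill that next step is. At the more reliable ωB97M-V/def2-TZVP the median reaction energy for the azide-tetrazole ring closure would be about -5 kcal/mol in place of +0.9 kcal/mol, so over half of the steps counted for it are downhill, not uphill.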